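Notes on this step, for later. The forecaster judged this a thermal two-plus-two cycloaddition of a ketene with an aldehyde carbonyl, which should give a four-membered lactone ring. Partner A is `CC[CH:3]=[C:1]=O`, which bears C1 and C3, and partner B is `COC(=O)OC[CH:7]=[O:9]`, which bears C7 and O9. Reading the drawn product: two bonds form, C3-C7 and C1-O9. C3 carries the ethyl group, and C7 carries the methyl carbonate arm through a methylene group.

The forecaster reasoned that O9 would add to the central ketene carbon C1 first, and that C3-C7 would form later. On that picture C1-O9 should already be short at the transition state, while C3-C7 should still be long. Those were the two guesses on geometry, and both should be kept in mind when the lengths come up.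

Then the height of the climb. The forecaster argued that the ethyl group on C3 would make the ketene less electrophilic and would push the barrier up. It judged that the methyl carbonate arm would have only a small net effect, since it should help C7 as an acceptor and should slightly weaken O9 as a donor. The forecaster reasoned that an uncatalysed addition would get no help from any acid in the oxygen attack, and, mistakenly, that ring closure would force the carbonyl out of conjugation; in fact neither the aldehyde carbonyl nor the cumulated ketene carbonyl is conjugated to begin with. From these points it guessed one figure for the enthalpy barrier above the complex of the two partners.

Last, the look of the transition state. The forecaster concluded that it would be central. It reasoned that one bond should be well along while the other should only be starting, and that the geometry should lie between the complex and the closed ring.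

Now the calculation, going through the same questions one at a time. The path has a single stage. Start with the carbon-carbon contact, where the optimised structure has a C3-C7 distance of 2.19 Å at the transition state. The forecast of 2.30 Å for C3-C7 is 0.11 Å longer than the calculated value and counts as a hit. For scale, next to it stands a C3-C7 distance of 1.55 Å at the product end of the path.

On to the carbon-oxygen contact, where the same structure has a C1-O9 distance of 1.91 Å at the transition state. The forecast of 1.75 Å for C1-O9 is 0.16 Å shorter than the calculated value. For scale again, next to it stands a C1-O9 distance of 1.37 Å at the product end of the path.

Distances alone leave the bonding open, so bond orders are the next thing to look at. Charges are IAO charges and bond orders are Wiberg bond orders in the IAO basis, at B3LYP-D3(BJ)/def2-SVP. The two new bonds show C3-C7 with a bond order of 0.34 at the transition state and C1-O9 with a bond order of 0.34. The two drawn double bonds show C3-C1 with a bond order of 1.37 and C7-O9 with a bond order of 1.40. In terms of progress, C3-C7 stands at 35% of its change in bond order, and C1-O9 stands at 33% of its change in bond order. The two bonds are thus more evenly advanced than in the forecast, which had one well along and the other only starting. On average the two forming bonds stand at 34% of their change in bond order. As for where the transition state stands on the path, the blind forecast that the transition state would be central does not hold: the transition state is early.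

Charges next, each atom at both ends of the comparison. On partner A the calculation has C3 with a charge of -0.35 e at the reactant end of the path, then C3 with a charge of -0.27 e at the transition state. Its neighbour has C1 with a charge of 0.42 e at the reactant end of the path, then C1 with a charge of 0.46 e at the transition state. Over on partner B stands C7 with a charge of 0.27 e at the reactant end of the path, then C7 with a charge of 0.22 e at the transition state. The oxygen there has O9 with a charge of -0.37 e at the reactant end of the path, then O9 with a charge of -0.46 e at the transition state.

The frontier orbitals come after that. The ketene partner brings the HOMO of partner A at -6.3 eV at B3LYP-D3(BJ)/def2-SVP and the LUMO of partner A at -1.0 eV at B3LYP-D3(BJ)/def2-SVP. The aldehyde partner brings the HOMO of partner B at -7.3 eV at B3LYP-D3(BJ)/def2-SVP and the LUMO of partner B at -1.0 eV at B3LYP-D3(BJ)/def2-SVP. The gap from the HOMO of partner B to the LUMO of partner A at B3LYP-D3(BJ)/def2-SVP, 6.3 eV, is larger than the gap from the HOMO of partner A to the LUMO of partner B at B3LYP-D3(BJ)/def2-SVP, 5.2 eV.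

Energies close these notes. Energies are given in enthalpy at ωB97M-V/def2-TZVP//B3LYP-D3(BJ)/def2-SVP in the gas phase, unless something else is named, and a barrier is counted from the complex of the two partners. What each molecule pays to take on its transition-state shape is the natural place to begin: the electronic distortion energy of partner A at B3LYP-D3(BJ)/def2-SVP in the gas phase, 17.5 kcal/mol, is larger than that of partner B, 9.0 kcal/mol. Against this stands an electronic interaction energy of -8.3 kcal/mol between the two distorted partners at the transition state at B3LYP-D3(BJ)/def2-SVP in the gas phase. The step as a whole comes to a -27.7 kcal/mol reaction energy in enthalpy between the minima at the two ends of the path at ωB97M-V/def2-TZVP//B3LYP-D3(BJ)/def2-SVP in the gas phase.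

Continuum solvent is worth a line before the climb itself. Going from the gas phase to the SMD (solvation model based on density) continuum model of toluene at B3LYP-D3(BJ)/def2-SVP, in electronic energy, raises the barrier, counted from the separated molecules, by 1.6 kcal/mol. Going from the gas phase to the SMD (solvation model based on density) continuum model of acetonitrile at B3LYP-D3(BJ)/def2-SVP, in electronic energy, raises the barrier, counted from the separated molecules, by 2.4 kcal/mol. Finally, the comparison across functionals: the barrier in enthalpy above the complex of the two partners in the gas phase, always with the saddle point and the minima on both sides as optimised at B3LYP-D3(BJ)/def2-SVP, comes to 24.3 kcal/mol at B3LYP-D3(BJ)/def2-SVP, 25.6 kcal/mol at M06-2X/6-31G(d), 21.9 kcal/mol at PBE0-D3(BJ)/def2-SVP, 28.4 kcal/mol at ωB97X-D/def2-TZVP and 26.2 kcal/mol at ωB97M-V/def2-TZVP. The blind forecast of 28.0 kcal/mol for the barrier in enthalpy above the complex of the two partners at ωB97M-V/def2-TZVP//B3LYP-D3(BJ)/def2-SVP in the gas phase lies 1.8 kcal/mol over the calculated value and counts as a hit.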